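`O=[C:7]([N:2]=[N+:9]=[N-:1])[C:8]1(c2ccccc2)CCC1>>[N:1]#[N:9].O=[C:7]=[N:2][C:8]1(c2ccccc2)CCC1`

`O=[C:7]([N:2]=[N+:9]=[N-:1])[C:8]1(C2OCCO2)CCC1>>[N:1]#[N:9].O=[C:7]=[N:2][C:8]1(C2OCCO2)CCC1`

One class holds both reactions shown: taken from left to right as drawn, either one is a Curtius rearrangement.

The phenyl member and the 1,3-dioxolan-2-yl member have the same reacting core: a cyclobutane ring whose carbon C8 bears the carbonyl carbon C7, with C7 carrying an azide chain in which N2 is bonded to C7, N9 stands in the middle and N1 is the terminal atom. Each left-hand side is this one molecule, an acyl azide with a positive formal charge on N9 and a negative one on N1. Each right-hand side holds two molecules: dinitrogen, made up of N1 and N9, and an isocyanate in which N2 stands between C8 and C7 and C7 keeps its oxygen. In both reactions, C8-N2 forms and is absent from the left-hand side. C8-C7 breaks, and N2-N9 breaks. C7-N2 rises to a double bond, and N9-N1 rises to a triple bond. The one group changed from member to member is the substituent on C8: a phenyl ring in the phenyl member, and in the 1,3-dioxolan-2-yl member a 1,3-dioxolane ring joined through its carbon between the two oxygens. On the left-hand side this group has C7 as its neighbour across C8; on the right-hand side that neighbour is N2. C8 is an atom whose bonds change, so the group stands directly on a reacting atom on both sides.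

The reaction energies compared come from the single level B3LYP-D3(BJ)/def2-SVP, for the gas phase; reaction energies are ranked with their signs, the more negative being the lower, and not ranked at 1.0 kcal/mol or less apart; for both members the reaction energy is taken between the separate, relaxed molecules of the two sides, right-hand side less left-hand side; neither kind of energy has structures of its own: structures and harmonic frequencies are those of B3LYP-D3(BJ)/def2-SVP; each free energy is that of ideal gases at 1 atm and 298.15 K; both reactions split one molecule into two; the entropy gained with the new free motion enters only the free energy, with a minus sign. The phenyl member has a reaction energy of -43.5 kcal/mol in electronic energy, the 1,3-dioxolan-2-yl member one of -48.7 kcal/mol; the two differ by 5.2 kcal/mol, with the 1,3-dioxolan-2-yl member the lower. The phenyl member's reaction energy in free energy amounts to -56.9 kcal/mol, the 1,3-dioxolan-2-yl member's to -61.1 kcal/mol; the 1,3-dioxolan-2-yl member's reaction energy is the lower of the two, by 4.2 kcal/mol. On paper, the 1,3-dioxolan-2-yl member's reaction forwards and the phenyl member's backwards add up to an exchange, whose energy is the 1,3-dioxolan-2-yl member's reaction energy less the phenyl member's. As the kind of energy changes, the phenyl member's reaction energy shifts by -13.4 kcal/mol, the 1,3-dioxolan-2-yl member's by -12.4 kcal/mol; the difference reads -5.2 kcal/mol in electronic energy and -4.2 kcal/mol in free energy and so changes by 1.0 kcal/mol. The count for this class covers 297 pairs built from 203 reactions: signs aside, the median is 12.7 kcal/mol for a reaction energy's shift and 0.4 kcal/mol for a difference's change, and 0.8 kcal/mol bounds the change in eight pairs out of ten; for the 148 pairs that can be ranked in electronic energy, the ranking in free energy is the same in 126, reversed in none and too close to call in 22; that count includes this pair. Given a further pair from this class, take the difference in free energy to be its value in electronic energy: within 0.8 kcal/mol of that value eight times out of ten; the ranking is kept in 126 of 148 ranked pairs; for a single reaction energy the median shift is 12.7 kcal/mol, two times the difference's 0.4 kcal/mol or more; the counts compare one setting with the other and give no verdict on the harmonic treatment. Held against that rule, this pair's difference changes by 1.0 kcal/mol, outside the rule's 0.8 kcal/mol; the ranking is the same both times: the 1,3-dioxolan-2-yl member lies lower in electronic energy and in free energy.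

How often such an estimate holds was counted on some computed cases of the class; for further cases it may hold less often.

B3LYP-D3(BJ)/def2-SVP puts the electronic reaction energies too high: on the same geometries ωB97M-V/def2-TZVP gives -53.3 kcal/mol for the phenyl member and -58.1 kcal/mol for the 1,3-dioxolan-2-yl member.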